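In `COC[CH2:6][CH2:8][N+:2](C)(C)[CH2-:1]>>C[N:2](C)[CH3:1].COC[CH:6]=[CH2:8]`, C1 carries a formal negative charge and stands directly on N2, which carries a formal positive charge and two methyl groups; C8 links N2 to C6, and C6 carries H6 and a methoxymethyl group. As drawn, from left to right, this step is an alpha',beta elimination of a free ammonium ylide over five centres, the ylide carbon taking the beta hydrogen, giving an alkene and a tertiary amine. The left side is a single molecule, `[CH2-:1][N+:2](C)(C)[CH2:8][CH2:6]COC`, neutral overall with its two opposite formal charges on adjacent atoms. The right side holds two uncharged molecules: the tertiary amine `C[N:2](C)[CH3:1]`, trimethylamine, and the alkene `[CH2:8]=[CH:6]COC`, allyl methyl ether. H6-C1 is the new single bond on the product side, and C1 ends as a methyl carbon on N2. H6-C6 and C8-N2 are gone. C6-C8 rises to a double bond, with C8 as the methylene end of the alkene. N2 ends as the uncharged nitrogen of the amine. A single level serves throughout, B3LYP-D3(BJ)/def2-SVP in the gas phase, for geometries and harmonic frequencies too; the two reaction energies told here are taken between the separate, relaxed molecules of the two sides, as the product side's energy less the reactant side's; throughout this class one molecule becomes two. For this step the calculation gives a reaction energy of -38.5 kcal/mol in electronic energy and of -41.6 kcal/mol with zero-point energy: its correction is -3.1 kcal/mol. Every vibration keeps some energy even at absolute zero, its zero-point energy; one molecule ends as two, so some vibrations have turned into free motion, and the product side holds less zero-point energy. Over 8,144 computed steps of every class in which one molecule becomes two (up to 24 non-hydrogen atoms), -3.8 kcal/mol is the median correction, and from -5.0 kcal/mol to -2.4 kcal/mol lie four in five; where no class is known, take 3.8 kcal/mol off the electronic reaction energy and keep a margin of 1.4 kcal/mol. Narrowed to this class (34 counted steps) the median correction is -3.4 kcal/mol and four in five fall between -3.7 kcal/mol and -3.0 kcal/mol; the step told here stands inside that range. For a further step of the class: take 3.4 kcal/mol off its electronic reaction energy to obtain the one with zero-point energy; margin 0.4 kcal/mol, that range's farthest reach from its median; it is the correction's spread that the margin measures: how accurate the reaction energy is at this level is another matter. Here the rule by the count of molecules yields -42.3 kcal/mol and the calculation -41.6 kcal/mol: a gap of 0.7 kcal/mol, inside that rule's margin of 1.4 kcal/mol. By the class's rule the estimate is -38.5 kcal/mol less 3.4 kcal/mol, or -41.9 kcal/mol: a gap of 0.3 kcal/mol to the computed -41.6 kcal/mol, inside that rule's margin of 0.4 kcal/mol; on this step the class's rule is the closer of the two.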